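The nitro member: `C[Si:4](C)(C)[C@H:1]1[CH:3]=[CH:5][CH:6]=[C:8]1[N+](=O)[O-]>>C[Si:4](C)(C)[C:8]1([N+](=O)[O-])[CH:1]=[CH:3][CH:5]=[CH:6]1`

The 2-furyl member: `C[Si:4](C)(C)[C@@H:1]1[CH:3]=[CH:5][CH:6]=[C:8]1c1ccco1>>C[Si:4](C)(C)[C:8]1(c2ccco2)[CH:1]=[CH:3][CH:5]=[CH:6]1`

Taken from left to right as drawn, the one reaction is a [1,5]-sigmatropic shift of a silyl group around a cyclopentadiene ring and so is the other.

One change separates the two drawings: the group on C8 is a nitro group in the nitro member, bonded through its nitrogen, and a 2-furyl group in the 2-furyl member, bonded through the ring carbon next to its oxygen.

Left-hand side, in both members: a five-membered carbon ring of C1, C3, C5, C6 and C8. C1 is its saturated carbon, holding a hydrogen and the trimethylsilyl group through Si4. The ring's double bonds are C5-C3 and C8-C6.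

Right-hand side, in both members: the trimethylsilyl group stands on C8, which is now the saturated ring carbon. Si4-C8 is the new bond, and Si4-C1 is lost. C1-C3 and C6-C5 each rise to a double bond; C8-C6 and C5-C3 each drop to a single bond.

Position of the changed group: directly on C8, an atom whose bonds change. On the left it sits on a double-bonded ring carbon next to C1, the carbon holding Si4. On the right it shares C8 with Si4.

Both reaction energies are defined alike: the difference between the reactant and the product, each at its lowest located minimum, with the left-hand side subtracted; what is compared throughout is the electronic reaction energy in the gas phase; lower means more negative or less positive, and a lower member is named only where the two differ by more than 1.0 kcal/mol; the same structures, those optimised at B3LYP-D3(BJ)/def2-SVP, are used at both levels.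

The reaction energies at M06-2X/def2-TZVP are 3.5 kcal/mol (the nitro member) and 6.2 kcal/mol (the 2-furyl member): the nitro member is lower in reaction energy by 2.7 kcal/mol.

The nitro member's reaction energy at ωB97M-V/def2-TZVP amounts to 3.2 kcal/mol, the 2-furyl member's to 5.3 kcal/mol, so that the nitro member lies 2.1 kcal/mol lower.

The difference, the 2-furyl member's reaction energy less the nitro member's, is itself a reaction energy: that of a formal exchange, the 2-furyl member's reaction run forwards and the nitro member's run backwards.

As the level changes, the nitro member's reaction energy shifts by -0.3 kcal/mol, the 2-furyl member's by -0.9 kcal/mol: the difference goes from +2.7 kcal/mol to +2.1 kcal/mol, a change of 0.6 kcal/mol.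

Within the class (132 counted pairs from 107 reactions), a pair's difference changes by a median of 0.3 kcal/mol, against 0.4 kcal/mol for a reaction energy alone, both as sizes; in eight pairs out of ten the change is 0.6 kcal/mol or less; 114 pairs can be ranked at M06-2X/def2-TZVP, and at ωB97M-V/def2-TZVP the ranking is unchanged in 111, reversed in none and lost, as too close, in 3; that count includes this pair.

Given a further pair from this class, take the difference at ωB97M-V/def2-TZVP to be its value at M06-2X/def2-TZVP: within 0.6 kcal/mol of that value eight times out of ten; in 111 of the 114 ranked pairs the lower member stays the same; for a single reaction energy the median shift is 0.4 kcal/mol, above the difference's 0.3 kcal/mol yet under two times that; whether either level is right in itself, these counts do not say.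

This pair: a change of 0.6 kcal/mol in the difference, within the 0.6 kcal/mol that covers eight pairs in ten; at M06-2X/def2-TZVP as at ωB97M-V/def2-TZVP, the lower reaction energy belongs to the nitro member.

How often such an estimate holds was counted on some computed cases of the class; for further cases it may hold less often.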